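`CS(=O)(=O)O[B:6](OS(C)(=O)=O)[CH2:9][C:1](C)=[O:5]`

Two methanesulfonate groups, each attached through an oxygen atom, sit on boron B6 in the reaction `CS(=O)(=O)O[B:6](OS(C)(=O)=O)[CH2:9][C:1](C)=[O:5]>>CS(=O)(=O)O[B:6](OS(C)(=O)=O)[O:5][C:1](C)=[CH2:9]`, and the third substituent on B6 is the methylene carbon C9. The step drawn here, read from left to right, is a 1,3-shift of boron from carbon to oxygen in an alpha-boryl ketone. On the left, C9 carries two hydrogen atoms and stands between B6 and the carbonyl carbon C1. C1 bears a methyl group and is doubly bonded to the carbonyl oxygen O5, which has no bond to boron as drawn. Boron has three neighbours, C9 and the two sulfonate oxygens, and no atom carries a formal charge. The methanesulfonate groups take no part in the change of bonds: each keeps its oxygen link to B6, its sulfur atom, its two further oxygen atoms and its methyl group on both sides of the arrow. The methyl group on C1 also stands unchanged. The bond changes involve four atoms: B6, C9, C1 and O5. B6-O5 forms and B6-C9 breaks, and boron exchanges a carbon neighbour for an oxygen neighbour. C9-C1 rises to a double bond, and C1-O5 drops to a single bond. In the product, boron bears three oxygen atoms, O5 and the two of the sulfonate groups; O5 links B6 to C1; C1 bears the methyl group and the new double bond; and C9 is now a terminal methylene end carrying its two hydrogen atoms. The geometries come from B3LYP-D3(BJ)/def2-SVP; the barriers, electronic energies in the gas phase, count from the reactant at its lowest located minimum. -2.5 kcal/mol: by so much this step's barrier moves from B3LYP-D3(BJ)/def2-SVP, 16.2 kcal/mol, to ωB97M-V/def2-TZVP, 13.7 kcal/mol. For that change the class's median is -1.9 kcal/mol over 50 steps computed alike; eight of ten lie between -2.9 kcal/mol and -0.8 kcal/mol; this step lies inside that span. A next step of this class computed alike: its barrier at B3LYP-D3(BJ)/def2-SVP plus the class's median, give or take 1.1 kcal/mol, is what to expect at ωB97M-V/def2-TZVP: it held in eight of ten or more of these steps. For this step the sum is 14.3 kcal/mol and the barrier at ωB97M-V/def2-TZVP 13.7 kcal/mol: 0.6 kcal/mol apart, within the allowance; with nothing added the two barriers lie 2.5 kcal/mol apart; this step is one of the 50 steps counted.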